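`CC(=O)O/[CH:1]=[CH:9]/[CH2:6][O:3][C:8](N(C)C)=[CH2:7]`

Trust nothing here until a number stands behind it. Start with the ring in which the bonds change: C1, C9, C6, O3, C8 and C7, six atoms, and in the calculation their arrangement at the transition state is a chair. The reactant is `CC(=O)O/[CH:1]=[CH:9]/[CH2:6][O:3][C:8](N(C)C)=[CH2:7]`. In it C7 is the methylene end of a double bond to C8, and C8 also bears the dimethylamino group and O3. O3 is tied to the methylene carbon C6, C6 to C9, and C9 is doubly bonded to C1, the carbon that bears the acetoxy group. The product is `CC(=O)O[C@H:1]([CH2:7][C:8](N(C)C)=[O:3])[CH:9]=[CH2:6]`.

Reading one drawing against the other gives the list of changes. C7-C1 forms. O3-C6 breaks. C8-O3 rises to a double bond, which turns C8 into the carbon of an amide group, and C6-C9 rises to a double bond, which leaves a vinyl group on C1. C7-C8 drops to a single bond, and so does C9-C1.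

What has to be known? Where on the path does the transition state lie? How far has each of the two sigma bonds come there? How high is the climb? Does the path pause anywhere between the two ends?

Two conventions are needed to make any answer readable. On the bonds, bond orders are Wiberg bond orders in the IAO basis and charges are IAO charges. On the energies, the level is B3LYP-D3(BJ)/def2-SVP in the gas phase and the energies are given in electronic energy, unless something else is named; a barrier is counted from the minimum at the reactant end of the path.

Now walk from the reactant end. The pair of atoms to watch is C7 and C1, across the open side of the ring, and with them O3 and C6. 24% into the stretch of the path in which the bonds change, the electronic energy at B3LYP-D3(BJ)/def2-SVP in the gas phase stands at 14.8 kcal/mol above the minimum at the reactant end of the path; C7-C1 is 2.47 Å long (bond order 0.17), O3-C6 is 1.73 Å long (0.65).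

Where is the top? According to the computed path, the transition state lies at 36% of the stretch of the path in which the bonds change. How do the two sigma bonds stand against each other at that place? The bond orders say that at the transition state, C7-C1 is less advanced than O3-C6. What does this mean for the position of the saddle point? Judged by how far the bond changes have come, the transition state is early.

The sceptic then wants each bond's own mark on the path. O3-C6 reaches half of its change at 37% of the stretch of the path in which the bonds change. C7-C1 reaches half of its change at 52% of that stretch.

Is there a resting place on the way? In the calculation the path has a single stage.

Beyond the top, look again at the same two pairs of atoms and at the energy. 77% into the stretch of the path in which the bonds change, the electronic energy at B3LYP-D3(BJ)/def2-SVP in the gas phase stands at 1.6 kcal/mol below the minimum at the reactant end of the path; C7-C1 is 1.92 Å long (bond order 0.76), O3-C6 is 2.24 Å long (0.09).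

How high, then, is the climb? The path's own answer is a 16.9 kcal/mol barrier in electronic energy above the minimum at the reactant end of the path at B3LYP-D3(BJ)/def2-SVP in the gas phase. A second energy on the same geometries yields a 22.2 kcal/mol barrier in electronic energy above the minimum at the reactant end of the path at ωB97M-V/def2-TZVP//B3LYP-D3(BJ)/def2-SVP in the gas phase.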